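Notes to self on this fork, starting from the drawings. The two partners are `[N-:7]=[N+:4]=[O:9]` and `CCC[C:1]1=[CH:5]CCC1`. The alkene sits in a five-membered ring. C1 carries the propyl chain and has no hydrogen, while its double-bond partner C5 carries one hydrogen. Each of these two carbons also has a ring methylene next to it. The other partner is nitrous oxide, a three-atom chain with N4 in the middle, bearing the formal plus charge. N7 is the end with the formal minus charge, and O9 is the other end.

Both ends of the chain have to reach the alkene, and there are two ways to line them up. Here is the propyl-bearing carbon at nitrogen path as drawn: `[N-:7]=[N+:4]=[O:9].CCC[C:1]1=[CH:5]CCC1>>CCC[C@@:1]12CCC[C@@H:5]1[O:9][N:4]=[N:7]2`. N7-C1 and O9-C5 form, giving `CCC[C@@]12CCC[C@@H]1ON=N2`. Here is the propyl-bearing carbon at oxygen path as drawn: `[N-:7]=[N+:4]=[O:9].CCC[C:1]1=[CH:5]CCC1>>CCC[C@@:1]12CCC[C@@H:5]1[N:7]=[N:4][O:9]2`. N7-C5 and O9-C1 form, giving `CCC[C@@:1]12CCC[C@@H:5]1[N:7]=[N:4][O:9]2`. Each path makes two new bonds, and each one fuses a new five-membered ring onto the old ring along C1-C5. C1-C5 drops to a single bond on both paths, and so does O9-N4. The atoms that change partners are the same on both, so only the orientation separates the two.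

The forecaster reasoned that the alkene would donate into the dipole. The forecaster pictured the alkene's highest occupied orbital with its larger lobe on C5, and it pictured the dipole's accepting orbital with its larger lobe on N7. That pairing would put N7 on C5 and O9 on C1. The forecaster argued that the carbon-nitrogen bond should form ahead of the carbon-oxygen bond. Positive charge would then gather on the carbon still unbonded, and it should sit more comfortably on the propyl-bearing C1 than on C5. The forecaster expected that the path with the propyl-bearing carbon at oxygen would have the lower barrier.

Unless something else is named, an energy here is an electronic energy at ωB97M-V/def2-TZVP on geometries from B3LYP-D3(BJ)/def2-SVP in the gas phase and a barrier is counted from the separated molecules. Turning to the two barriers, the blind forecast that the propyl-bearing carbon at oxygen path would have the lower barrier does not hold: the barrier in electronic energy above the separated molecules at ωB97M-V/def2-TZVP//B3LYP-D3(BJ)/def2-SVP in the gas phase on the propyl-bearing carbon at nitrogen path, 27.1 kcal/mol, and that on the propyl-bearing carbon at oxygen path, 26.1 kcal/mol, are about the same.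

Taking the gap on its own, the barrier in electronic energy above the separated molecules at ωB97M-V/def2-TZVP//B3LYP-D3(BJ)/def2-SVP in the gas phase of the propyl-bearing carbon at oxygen path and that of the propyl-bearing carbon at nitrogen path lie 1.0 kcal/mol apart, which counts as about the same. The propyl-bearing carbon at oxygen path and the propyl-bearing carbon at nitrogen path lie too close to name a winner.

Next, the saddle points themselves. In each one, the reacting atoms form a ring of five atoms. For the bookkeeping on bonds and atoms, the charges are IAO charges and the bond orders are of Wiberg's kind, in the IAO basis, at B3LYP-D3(BJ)/def2-SVP. The transition state is early in both paths. The two paths are about the same in the mean share of their change in bond order that the two forming bonds have made, the charge on O9 and the charge on N7, all at the transition state.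

What differs is the synchronicity. The synchronicity at the transition state of the propyl-bearing carbon at nitrogen path, 0.89, is larger than that at the transition state of the propyl-bearing carbon at oxygen path, 0.83.

The alkene carbons are worth a look too. One branch puts 0.03 e on C1 at the transition state of the propyl-bearing carbon at nitrogen path and -0.07 e on C5. The other branch puts 0.09 e on C1 at the transition state of the propyl-bearing carbon at oxygen path and -0.13 e on C5.

Now the far end of each path, the two bicyclic products. The reaction energy in electronic energy between the separate, relaxed molecules of the two sides at ωB97M-V/def2-TZVP//B3LYP-D3(BJ)/def2-SVP in the gas phase on the propyl-bearing carbon at nitrogen path, -17.3 kcal/mol, and that on the propyl-bearing carbon at oxygen path, -17.7 kcal/mol, are about the same.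

One last check, with the barriers from the geometry method itself: the barrier in electronic energy above the separated molecules at B3LYP-D3(BJ)/def2-SVP in the gas phase on the propyl-bearing carbon at nitrogen path, 21.7 kcal/mol, is higher than that on the propyl-bearing carbon at oxygen path, 20.5 kcal/mol.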